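Notes on one change, two additions to the same alkyne. The 3-chlorophenyl member, as drawn: `Clc1cccc([C:4]#[N+:7][O-:5])c1.C[C:3]#[C:2]Br>>C[c:3]1[o:5][n:7][c:4](-c2cccc(Cl)c2)[c:2]1Br`. The trimethylsilyl member: `C[Si](C)(C)[C:4]#[N+:7][O-:5].C[C:3]#[C:2]Br>>C[Si](C)(C)[c:4]1[n:7][o:5][c:3](C)[c:2]1Br`. Both share the partner `C[C:3]#[C:2]Br`, where C2 carries the bromine and C3 carries the methyl group. The group that varies sits on C4, the carbon of the carbon-nitrogen-oxygen array. That carbon gains a bond, so the change stands directly on a reacting atom, with no spacer. Two bonds form: C4-C2 joins the carbon of the array to the bromine-bearing carbon, and O5-C3 closes a five-membered ring.

From the structures, the forecaster reasoned that the 3-chlorophenyl ring would conjugate with the array and pull electron density out of it, and that the meta chlorine would add to that pull. The forecaster argued that this would lower the occupied orbital of the dipole and raise the barrier, because the reaction should run mainly through that orbital and the empty orbital of the alkyne. It also expected the bending at C4 to disrupt part of the conjugation. It reasoned that the trimethylsilyl group would donate through sigma bonds, would have no conjugation to offer, and would raise the occupied orbital on C4. The forecaster thought the size of the silyl group next to the bromine would count for less than that electronic effect. It concluded that the trimethylsilyl member would have the lower barrier, and it also guessed a gap between the two.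

Unless the sentence names something else, read every energy as electronic energy at ωB97M-V/def2-TZVP on geometries from B3LYP-D3(BJ)/def2-SVP in the gas phase and every barrier as measured from the separated molecules. On the ordering of the two members: the blind forecast that the trimethylsilyl member would have the lower barrier does not hold: the barrier in electronic energy above the separated molecules at ωB97M-V/def2-TZVP//B3LYP-D3(BJ)/def2-SVP in the gas phase for the trimethylsilyl member, 20.3 kcal/mol, is higher than that for the 3-chlorophenyl member, 15.5 kcal/mol. The blind forecast of 1.5 kcal/mol for the gap by which the trimethylsilyl member would lie below the other, both barriers taken in electronic energy above the separated molecules at ωB97M-V/def2-TZVP//B3LYP-D3(BJ)/def2-SVP in the gas phase, came out 6.3 kcal/mol too large. The barrier in electronic energy above the separated molecules at ωB97M-V/def2-TZVP//B3LYP-D3(BJ)/def2-SVP in the gas phase of the 3-chlorophenyl member lies 4.8 kcal/mol below that of the trimethylsilyl member.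

Now the transition states, one bond at a time. The group sits on C4. The bond to ask about is C4-C2. In the calculation, C4-C2 at the transition state of the 3-chlorophenyl member, 2.28 Å, is longer than that bond at the transition state of the trimethylsilyl member, 2.22 Å. Then O5-C3, the bond at the methyl-bearing carbon: O5-C3 at the transition state of the trimethylsilyl member, 2.27 Å, is shorter than that bond at the transition state of the 3-chlorophenyl member, 2.31 Å.

Next, progress along the path. The bond orders are of Wiberg's kind, in the IAO basis, at B3LYP-D3(BJ)/def2-SVP. The transition state is early in both members. At the transition state of the 3-chlorophenyl member, C4-C2 and O5-C3 are about equally far along. Side by side, the two members are about the same in the mean share of their change in bond order that the two forming bonds have made and the synchronicity, all at the transition state.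

The step ends at `Cc1onc(-c2cccc(Cl)c2)c1Br` and `Cc1onc([Si](C)(C)C)c1Br`; the reaction energy in electronic energy between the separate, relaxed molecules of the two sides at ωB97M-V/def2-TZVP//B3LYP-D3(BJ)/def2-SVP in the gas phase for the trimethylsilyl member, -74.2 kcal/mol, is higher than that for the 3-chlorophenyl member, -87.9 kcal/mol.

Last note on the barriers: the barrier in electronic energy above the separated molecules at B3LYP-D3(BJ)/def2-SVP in the gas phase for the trimethylsilyl member, 15.4 kcal/mol, is higher than that for the 3-chlorophenyl member, 11.6 kcal/mol.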